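Let us put the step on the board: `O=C(C(F)F)[N:6]1[CH:9]=[CH:5][CH2:3]1>>O=C(C(F)F)/[N:6]=[CH:9]/[CH:5]=[CH2:3]`. The starting molecule holds a four-membered ring. N6 carries the difluoroacetyl group outside that ring, and its two ring neighbours are C9 and C3. C3 is a methylene carbon, C9 and C5 each bear one hydrogen, and the ring's drawn double bond joins them. On the right the ring is gone, and a chain runs from N6 through C9 and C5 out to C3. So N6-C3 breaks. Reading the drawing further, C9-C5 drops to a single bond. N6-C9 rises to a double bond, and C5-C3 rises to a double bond. As drawn, from left to right, this step is a ring opening of N-acyl-2-azetines to N-acyl-1-azadienes.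

How high is the climb to the saddle point? And when we say "the barrier", which number do we mean: what happens to it as we pass from one kind of energy to the next, or from one level of theory to another?

We begin by agreeing on our terms. Unless something else is named, barriers are counted from the reactant at its lowest located minimum and given in electronic energy, in the gas phase, at ωB97M-V/def2-TZVP//B3LYP-D3(BJ)/def2-SVP. At the top of the board we write a barrier that comes to 37.6 kcal/mol above the reactant at its lowest located minimum, in electronic energy at ωB97M-V/def2-TZVP//B3LYP-D3(BJ)/def2-SVP in the gas phase.

Now we walk through the kinds of energy, leaving the structures alone. Zero-point energy comes next, and we write a barrier that comes to 35.8 kcal/mol above the reactant at its lowest located minimum, in electronic energy with zero-point energy at ωB97M-V/def2-TZVP//B3LYP-D3(BJ)/def2-SVP in the gas phase. Enthalpy is the following entry, with a barrier that comes to 35.7 kcal/mol above the reactant at its lowest located minimum, in enthalpy at ωB97M-V/def2-TZVP//B3LYP-D3(BJ)/def2-SVP in the gas phase. The free energy of activation is the difference in Gibbs free energy between the saddle point and the reactant, the quantity that enters a rate constant through transition state theory. For this step the calculation has a barrier that comes to 36.0 kcal/mol above the reactant at its lowest located minimum, in free energy (harmonic, 1 atm) at ωB97M-V/def2-TZVP//B3LYP-D3(BJ)/def2-SVP in the gas phase. The low modes get their own treatment in the next entry, a barrier that comes to 35.9 kcal/mol above the reactant at its lowest located minimum, in free energy (low modes after Grimme, 1 atm) at ωB97M-V/def2-TZVP//B3LYP-D3(BJ)/def2-SVP in the gas phase. Then comes the standard state, with a barrier that comes to 36.0 kcal/mol above the reactant at its lowest located minimum, in free energy (harmonic, 1 M) at ωB97M-V/def2-TZVP//B3LYP-D3(BJ)/def2-SVP in the gas phase and a barrier that comes to 35.9 kcal/mol above the reactant at its lowest located minimum, in free energy (low modes after Grimme, 1 M) at ωB97M-V/def2-TZVP//B3LYP-D3(BJ)/def2-SVP in the gas phase. Back at the level of the geometries, going from electronic energy to free energy (harmonic, 1 atm) at B3LYP-D3(BJ)/def2-SVP in the gas phase lowers the barrier, counted from the reactant at its lowest located minimum, by 1.6 kcal/mol.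

Next we keep the geometries fixed and turn to the level of theory. Here one set of structures, the saddle point and the minima on both sides as optimised at B3LYP-D3(BJ)/def2-SVP, gives a barrier in electronic energy above the reactant at its lowest located minimum in the gas phase of 36.1 kcal/mol at B3LYP-D3(BJ)/def2-SVP, 34.1 kcal/mol at B3LYP-D3(BJ)/6-31G(d), 38.0 kcal/mol at PBE0-D3(BJ)/def2-TZVP and 37.6 kcal/mol at ωB97M-V/def2-TZVP. Taking the entries one at a time, with B3LYP-D3(BJ)/def2-SVP as the reference, B3LYP-D3(BJ)/6-31G(d)//B3LYP-D3(BJ)/def2-SVP gives a barrier, counted from the reactant at its lowest located minimum, that is 2.0 kcal/mol lower, in electronic energy in the gas phase. On the other side of that reference, with B3LYP-D3(BJ)/def2-SVP as the reference, PBE0-D3(BJ)/def2-TZVP//B3LYP-D3(BJ)/def2-SVP gives a barrier, counted from the reactant at its lowest located minimum, that is 1.9 kcal/mol higher, in electronic energy in the gas phase.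

Where does the step lead? The step shows a -7.6 kcal/mol reaction energy between the minima at the two ends of the path, in electronic energy at B3LYP-D3(BJ)/def2-SVP in the gas phase. The step has a -7.0 kcal/mol reaction energy between the minima at the two ends of the path, in electronic energy at ωB97M-V/def2-TZVP//B3LYP-D3(BJ)/def2-SVP in the gas phase.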